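Bonds to break in `O=[C:7]1[CH2:1][C@@:9](C2CC2)(C(F)(F)F)[O:6]1>>O=[C:7]=[CH2:1].FC(F)(F)[C:9](C1CC1)=[O:6]`: C1-C9 and O6-C7; bonds that have to gain a second link: C1-C7 and C9-O6. The step drawn here, read from left to right, is a [2+2] cycloreversion of a beta-lactone to a ketene and a carbonyl compound.

Left side, one molecule: `O=[C:7]1[CH2:1][C@@:9](C2CC2)(C(F)(F)F)[O:6]1`, a four-membered ring made of C7, C1, C9 and O6. C7 is the lactone's carbonyl carbon, and O6 is the ring oxygen that joins it to C9. C1 is a methylene carbon with two hydrogens, set between C7 and C9. C9 carries a cyclopropyl group and a trifluoromethyl group on top of its two ring bonds, which makes it a quaternary carbon and the molecule's one stereocentre.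

Right side, two molecules. `O=[C:7]=[CH2:1]` is ketene itself, the parent compound, with C1 as its methylene end and C7 as its central carbon. `FC(F)(F)[C:9](C1CC1)=[O:6]` is a ketone, with C9 as the carbonyl carbon and O6 as the carbonyl oxygen.

The two bonds that break are opposite edges of the ring, so the four ring atoms part as two pairs: C1 goes off with C7, and C9 goes off with O6. C9 is a stereocentre in the lactone; in the ketone it is a carbonyl carbon, and that stereocentre is gone.

In this class one molecule becomes two; the geometries, the harmonic frequencies and the energies all come from one level, B3LYP-D3(BJ)/def2-SVP in the gas phase; both reaction energies are taken between the separate, relaxed molecules of the two sides, the reactant side's energy being taken off the product side's. This step has an electronic reaction energy of 31.3 kcal/mol; with zero-point energy it stands at 26.4 kcal/mol: a correction of -4.9 kcal/mol. Zero-point energy is what vibrations hold even at absolute zero; two molecules made from one have fewer vibrations together than the one had. Across all classes, over 8,144 computed steps in which one molecule becomes two (none larger than 24 non-hydrogen atoms), the middle one of the corrections is -3.8 kcal/mol; four in five stay between -5.0 kcal/mol and -2.4 kcal/mol; so a step of no known class is estimated by its electronic reaction energy less 3.8 kcal/mol, with 1.4 kcal/mol as the margin. In this one class 167 steps are counted: median correction -5.1 kcal/mol, four fifths of them between -5.8 kcal/mol and -4.6 kcal/mol; this step's own correction lies inside that range. The reaction energy with zero-point energy of a further step of this class is estimated by its electronic reaction energy less 5.1 kcal/mol, the margin being 0.7 kcal/mol, as far as that range reaches from the median; neither margin says how accurate a reaction energy is at this level: each measures the spread of the correction. On this step, by the count of molecules alone, 31.3 kcal/mol less 3.8 kcal/mol gives 27.5 kcal/mol, 1.1 kcal/mol from the computed 26.4 kcal/mol: inside the count's margin of 1.4 kcal/mol. The class's rule on this step: 31.3 kcal/mol less 5.1 kcal/mol gives 26.2 kcal/mol, 0.2 kcal/mol from the computed 26.4 kcal/mol, inside the class's margin of 0.7 kcal/mol; here the class's rule comes nearer.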